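Take the drawing, and look at which groups sit on the atoms that react: `CC(C)C[C:2]#[N+:8][N-:4][C:7](C)=[O:5]>>CC(C)C[c:2]1[o:5][c:7](C)[n:4][n:8]1`. As drawn, from left to right, this step is a ring closure of an N-acyl nitrile imine to a 1,3,4-oxadiazole.

What sits on C2? An isobutyl group, joined through its methylene carbon, and on the other side a triple bond to N8. You see a formal positive charge on N8, and N8 is joined to N4, which carries a formal negative charge. And what sits on N4? An acetyl group: C7 bears a methyl group and a double bond to O5. The left side is therefore an open chain with two opposite formal charges on neighbouring nitrogens. What stands on the right? A neutral five-membered ring made of C2, O5, C7, N4 and N8, with O5 between the two carbons and the two nitrogens side by side. Which bond is new? C2-O5, and it closes the ring. Which bond is gone? None: every link of the open chain stays a link of the ring. C7-O5 drops to a single bond. N4-C7 rises to a double bond. In the ring you read C2-N8 as a double bond, where the left side has a triple one.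

The two levels differ in how the energy is computed, not in the structures: the geometries are those of B3LYP-D3(BJ)/def2-SVP; all energies are electronic energies in the gas phase; reaction energies are differences between the reactant and the product, each at its lowest located minimum. For this step the calculation gives a reaction energy of -30.7 kcal/mol at B3LYP-D3(BJ)/def2-SVP and of -30.6 kcal/mol at B3LYP-D3(BJ)/def2-TZVP; that is a shift of +0.1 kcal/mol. Within the class, over 134 counted steps, the shift has its median at +0.9 kcal/mol; +0.1 kcal/mol to +1.4 kcal/mol holds eight of ten; this step, one of those counted, lies at the lower end of that span. Given a further step of the class, its reaction energy at B3LYP-D3(BJ)/def2-SVP plus 0.9 kcal/mol stands for the one at B3LYP-D3(BJ)/def2-TZVP; 0.8 kcal/mol is the margin, that span's farthest reach from its median; that margin is on the change of level alone. This step by the rule: -30.7 kcal/mol plus 0.9 kcal/mol comes to -29.8 kcal/mol, against -30.6 kcal/mol at B3LYP-D3(BJ)/def2-TZVP; the difference, 0.8 kcal/mol, is inside the margin. B3LYP-D3(BJ)/def2-TZVP puts this step's reaction energy too high: on the same geometries ωB97M-V/def2-TZVP gives -39.5 kcal/mol.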